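`COC(=O)C[C:7](CC(=O)OC)=[O+:3][O-:2].[OH2:1]`

Two methylene groups, each bonded to the carbonyl carbon of a methyl ester group, sit on the reacting carbon C7 in the step `COC(=O)C[C:7](CC(=O)OC)=[O+:3][O-:2].[OH2:1]>>COC(=O)C[C:7](CC(=O)OC)([O:3][OH:2])[OH:1]`. The step drawn here, read from left to right, is an addition of the O-H bond of a single water or alcohol molecule across a carbonyl oxide, computed in the gas phase. On the left, the carbonyl oxide has C7 doubly bonded to O3, which bears a formal positive charge; O3 is singly bonded to the terminal oxygen O2, which bears a formal negative charge. Its partner is one molecule of water, with O1 bonded to H1 and to a second hydrogen. On the right stands a single molecule with no formal charges. Two bonds are new on this side: C7-O1 forms, and O2-H1 forms. One bond is gone: O1-H1 breaks, and H1 passes from O1 to O2. C7-O3 drops to a single bond. In the product, C7 has four single bonds, to the two methylene carbons, to O1 and to O3. O1 is the oxygen of a hydroxyl group, and O3 and O2 form a hydroperoxy group that ends in H1, both groups sharing C7.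

All energies are electronic energies in the gas phase; by reaction energy is meant the difference between the separate, relaxed molecules of the two sides; the geometries come from B3LYP-D3(BJ)/def2-SVP and stay the same at both levels. The reaction energy of this step is -48.7 kcal/mol at M06-2X/def2-TZVP, -47.6 kcal/mol at ωB97M-V/def2-TZVP; that is a shift of +1.1 kcal/mol. Within the class, over 95 counted steps, the shift has a median of +1.6 kcal/mol, eight of ten from +0.5 kcal/mol to +2.2 kcal/mol; among those counted, this step lies inside that span. For a further step in this class, its reaction energy at M06-2X/def2-TZVP plus 1.6 kcal/mol stands for the one at ωB97M-V/def2-TZVP, give or take 1.1 kcal/mol, that span's farthest reach from its median; the margin tells how well the one level can stand in for the other in this class, not how accurate either is. Worked on this step, -48.7 kcal/mol plus 1.6 kcal/mol makes -47.1 kcal/mol; the value computed at ωB97M-V/def2-TZVP is -47.6 kcal/mol, a gap of 0.5 kcal/mol, inside the margin.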